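`C[SiH:7](C)[CH2:1]/[CH:5]=[CH:3]/c1ccc(Br)cc1`

Right, I take this one bond by bond. Si7-C3 has to form and Si7-C1 has to break. That is all the drawing asks of the silicon. I write the step out: `C[SiH:7](C)[CH2:1]/[CH:5]=[CH:3]/c1ccc(Br)cc1>>C[SiH:7](C)[C@@H:3](c1ccc(Br)cc1)[CH:5]=[CH2:1]`. The step drawn here, read from left to right, is a 1,3-silyl shift of an allylsilane.

Now I read the left side. Si7 carries two methyl groups and one hydrogen, and its fourth bond goes to C1. C1 is a methylene carbon joined by a single bond to C5. C5 is joined by the double bond to C3, and C3 carries the benzene ring with bromine para to the chain.

Now the right side. Si7 keeps both methyl groups and its hydrogen, and its fourth bond goes to C3. C3 now holds the ring, the silicon, one hydrogen and C5. C1 has become a terminal methylene group. C1-C5 rises to a double bond. C5-C3 drops to a single bond. So the silicon ends up at the other end of a three-carbon chain. The ring with its bromine stays as it is.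

Two things stay open for me: the order of events at Si7 and the height of the climb. I fix my terms now. By bond order is meant the Wiberg bond order in the IAO basis, by charge the IAO charge. Unless something else is named, an energy here is an electronic energy at B3LYP-D3(BJ)/def2-SVP in the gas phase, and a barrier is counted from the minimum at the reactant end of the path.

I look at Si7 and its distances to C1 and C3. 1% into the stretch of the path in which the bonds change, the electronic energy at B3LYP-D3(BJ)/def2-SVP in the gas phase stands at 23.1 kcal/mol above the minimum at the reactant end of the path; Si7-C3 is 2.85 Å long (bond order 0.03), Si7-C1 is 1.94 Å long (0.77).

Do Si7-C1 and Si7-C3 change together or one after the other? Along the path Si7-C3 lags behind Si7-C1. In numbers, Si7-C1 reaches half of its change at 34% of the stretch of the path in which the bonds change, and Si7-C3 reaches half of its change at 69% of that stretch.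

Where does the transition state lie? The transition state comes at 54% of that stretch. Judged by how far the bond changes have come, the transition state is central. The path runs in one stage.

How high is the climb? The calculation gives a barrier in electronic energy above the minimum at the reactant end of the path at B3LYP-D3(BJ)/def2-SVP in the gas phase that comes to 47.5 kcal/mol. Alongside it stands a barrier in electronic energy above the minimum at the reactant end of the path at ωB97M-V/def2-TZVP//B3LYP-D3(BJ)/def2-SVP in the gas phase that comes to 47.4 kcal/mol.

I return to Si7 and its distances to C3 and C1. 54% into the stretch of the path in which the bonds change, the electronic energy at B3LYP-D3(BJ)/def2-SVP in the gas phase stands at 47.5 kcal/mol above the minimum at the reactant end of the path; Si7-C3 is 2.39 Å long (bond order 0.22), Si7-C1 is 2.49 Å long (0.18). The point at 54% of that stretch is not the path's end: its energy stands 41.9 kcal/mol above the minimum at the product end of the path. The calculation arrives at a reaction energy in electronic energy between the minima at the two ends of the path at B3LYP-D3(BJ)/def2-SVP in the gas phase that comes to 5.6 kcal/mol.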